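Bonds to make and break in `c1ccc([C:3]2=[CH:7][CH:1]=[CH:5][C@@H:2]2[SiH3:4])cc1>>c1ccc([C:3]2=[CH:2][C@@H:5]([SiH3:4])[CH:1]=[CH:7]2)cc1`: Si4-C5 forms and Si4-C2 breaks. As drawn, from left to right, this step is a [1,5]-sigmatropic shift of a silyl group around a cyclopentadiene ring.

The reactant is a cyclopentadiene with two substituents, a phenyl group and a silyl group, on neighbouring ring carbons. Going round its five-membered ring: C2, C3, C7, C1, C5, and back to C2. C2 is the saturated ring carbon. It bears the silyl group, with Si4 as its silicon, plus one hydrogen, and it is the stereocentre as drawn. C3 bears the phenyl group and carries a ring double bond to C7. C7 and C1 are joined by a single bond, and C1 carries the second ring double bond, to C5. C7, C1 and C5 each bear one hydrogen. C5 is bonded directly to C2, and Si4 ends up on that neighbour of its starting carbon, the one that is not C3.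

Four ring bonds change as well. C2-C3 rises to a double bond. C1-C7 rises to a double bond. C5-C1 drops to a single bond. C7-C3 drops to a single bond.

The product is again a cyclopentadiene, and C2 now lies between the silyl carbon and the phenyl carbon. C5 is its saturated ring carbon and stereocentre, bearing Si4 and one hydrogen. C2 keeps one hydrogen and now has its double bond to C3, which still holds the phenyl group.

Geometries from B3LYP-D3(BJ)/def2-SVP; on them electronic energies in the gas phase, barriers from the reactant at its lowest located minimum. From B3LYP/def2-SVP to B3LYP-D3(BJ)/def2-SVP this step's barrier goes from 14.3 kcal/mol to 14.7 kcal/mol: by +0.4 kcal/mol. Eight of ten of the 212 steps of its class computed alike show a move between -1.1 kcal/mol and +0.4 kcal/mol, with a median of -0.4 kcal/mol: this step lies at the upper edge of that span. The class's median move, -0.4 kcal/mol, is small: what counts on a next step of this class computed alike is the allowance: the barrier at B3LYP/def2-SVP with the median added came within 0.8 kcal/mol of the barrier at B3LYP-D3(BJ)/def2-SVP in eight of ten or more of these steps. Tried on this step: 13.9 kcal/mol expected, 14.7 kcal/mol found at B3LYP-D3(BJ)/def2-SVP: off by 0.8 kcal/mol, inside the allowance.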